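Fork notes, for later. Groups first. One partner is `c1ccc([C:3]#[N+:7][CH2-:9])cc1`. C3 carries the phenyl ring and is tied to N7, which bears the formal positive charge, and N7 is tied to C9, a bare methylene end with the formal negative charge. The other partner is `FC(F)(F)OC[C:8]#[CH:2]`. C8 carries a methylene linked through oxygen to the trifluoromethyl group, and C2 is the terminal alkyne carbon with its one hydrogen. C3 is the substituted end of one partner and C8 the substituted end of the other.

There are two ways to join them, and each closes a five-membered ring. The substituted carbon at substituted carbon path is drawn `c1ccc([C:3]#[N+:7][CH2-:9])cc1.FC(F)(F)OC[C:8]#[CH:2]>>FC(F)(F)OC[C:8]1=[CH:2][CH2:9][N:7]=[C:3]1c1ccccc1`. Its new bonds are C3-C8 and C9-C2, and the phenyl ring and the ether arm end up on neighbouring ring carbons. The substituted carbon at unsubstituted carbon path is drawn `c1ccc([C:3]#[N+:7][CH2-:9])cc1.FC(F)(F)OC[C:8]#[CH:2]>>FC(F)(F)OC[C:8]1=[CH:2][C:3](c2ccccc2)=[N:7][CH2:9]1`. Its new bonds are C3-C2 and C9-C8, and in the product `FC(F)(F)OC[C:8]1=[CH:2][C:3](c2ccccc2)=[N:7][CH2:9]1` C2 sits between the carbons that carry the two groups. C8-C2 is a triple bond in the alkyne and a double bond in each ring, and C3-N7 likewise goes from a triple bond to a double bond.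

Which pairing would one pick from the drawings alone? The forecaster reasoned that C3 would hold the largest share of the highest occupied orbital. It reasoned that the arm on C8 would pull the alkyne's empty orbital toward C2, and that C8 would be the less receptive end. The forecaster argued that C3 meeting C2 would be the best orbital match. It thought that C3 meeting C8 would force the phenyl ring and the arm close to each other. The forecaster judged that C9 reaching C2 would be too small a compensation on the other path. The forecaster expected that the substituted carbon at unsubstituted carbon path would have the lower barrier.

The level is ωB97M-V/def2-TZVP//B3LYP-D3(BJ)/def2-SVP in the gas phase and the energies are given in electronic energy, unless something else is named; a barrier is counted from the separated molecules. The blind forecast that the substituted carbon at unsubstituted carbon path would have the lower barrier does not hold: the barrier in electronic energy above the separated molecules at ωB97M-V/def2-TZVP//B3LYP-D3(BJ)/def2-SVP in the gas phase on the substituted carbon at substituted carbon path, 4.5 kcal/mol, and that on the substituted carbon at unsubstituted carbon path, 5.4 kcal/mol, are about the same.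

By bond order is meant the Wiberg bond order in the IAO basis, by charge the IAO charge, at B3LYP-D3(BJ)/def2-SVP. With that settled, on to the saddle points. The transition state is early in both paths. Bond by bond, C3-C8 has covered 16% of the way to its product bond order at the transition state of the substituted carbon at substituted carbon path, and C9-C2 has covered 21% of the way to its product bond order. For the rival pairing, C3-C2 has covered 19% of the way to its product bond order at the transition state of the substituted carbon at unsubstituted carbon path, and C9-C8 has covered 15% of the way to its product bond order.

Next, the charges at the two ends of the partner with the phenyl ring. The charge on C3 at the transition state of the substituted carbon at unsubstituted carbon path, 0.05 e, is more positive than that at the transition state of the substituted carbon at substituted carbon path, 0.00 e. At the methylene end, the charge on C9 at the transition state of the substituted carbon at unsubstituted carbon path, -0.27 e, is more negative than that at the transition state of the substituted carbon at substituted carbon path, -0.22 e. The alkyne carbons come next, with C8 with a charge of -0.07 e at the transition state of the substituted carbon at substituted carbon path and C2 with a charge of -0.23 e. Their counterparts are C2 with a charge of -0.21 e at the transition state of the substituted carbon at unsubstituted carbon path and C8 with a charge of -0.09 e.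

Back to the barriers. The barrier in electronic energy above the separated molecules at ωB97M-V/def2-TZVP//B3LYP-D3(BJ)/def2-SVP in the gas phase of the substituted carbon at unsubstituted carbon path and that of the substituted carbon at substituted carbon path lie 0.9 kcal/mol apart, which counts as about the same. The substituted carbon at substituted carbon path and the substituted carbon at unsubstituted carbon path lie too close to name a winner.

And the ring products? The reaction energy in electronic energy between the separate, relaxed molecules of the two sides at ωB97M-V/def2-TZVP//B3LYP-D3(BJ)/def2-SVP in the gas phase on the substituted carbon at substituted carbon path, -98.2 kcal/mol, and that on the substituted carbon at unsubstituted carbon path, -99.1 kcal/mol, are about the same.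

One last pair of barriers: the barrier in electronic energy above the separated molecules at B3LYP-D3(BJ)/def2-SVP in the gas phase on the substituted carbon at substituted carbon path, 1.6 kcal/mol, and that on the substituted carbon at unsubstituted carbon path, 2.2 kcal/mol, are about the same.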